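Which bonds have to be made and broken in `CO[C@:9]12[CH:5]=[CH:3][C@H:10]([C:6](=O)[O:2]1)[C:8](C(C)=O)=[CH:4]2>>CO[c:9]1[cH:5][cH:3][cH:10][c:8](C(C)=O)[cH:4]1.O=[C:6]=[O:2]`? C10-C6 and C9-O2 break, and no new bond joins atoms that were apart. C6 and O2 stay bonded and leave as carbon dioxide, and O2-C6 rises to a double bond.

As drawn, from left to right, this step is a retro-Diels-Alder loss of carbon dioxide from the bicyclic adduct of a 2-pyrone and an alkyne.

What does the drawing show of the skeleton? The reactant has a six-membered carbon ring of C9, C5, C3, C10, C8 and C4, bridged across C9 and C10 by the link of C6 and O2. C9 carries the methoxy group, C10 a hydrogen and C8 the acetyl group. With the bridge gone, the six carbons remain as the ring of the product, with C4 between the methoxy group on C9 and the acetyl group on C8.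

The saddle point of this step and the minima on both sides were optimised at B3LYP-D3(BJ)/def2-SVP, and every other level here is a single point on those geometries. The level here is B3LYP-D3(BJ)/def2-SVP in the gas phase and the kind of energy electronic energy, save where another is named; a barrier is measured from the reactant at its lowest located minimum.

How high is the barrier to losing carbon dioxide? The bicyclic reactant faces a 7.3 kcal/mol barrier at B3LYP-D3(BJ)/def2-SVP in the gas phase, in electronic energy, above the reactant at its lowest located minimum. The first single point returns an 8.0 kcal/mol barrier at B3LYP/def2-SVP//B3LYP-D3(BJ)/def2-SVP in the gas phase, in electronic energy, above the reactant at its lowest located minimum. The next, with another functional on the same basis set, yields an 11.0 kcal/mol barrier at ωB97X-D/def2-SVP//B3LYP-D3(BJ)/def2-SVP in the gas phase, in electronic energy, above the reactant at its lowest located minimum. That functional on its second basis set brings a 10.0 kcal/mol barrier at ωB97X-D/def2-TZVP//B3LYP-D3(BJ)/def2-SVP in the gas phase, in electronic energy, above the reactant at its lowest located minimum. The remaining single point closes the list with an 11.4 kcal/mol barrier at ωB97M-V/def2-TZVP//B3LYP-D3(BJ)/def2-SVP in the gas phase, in electronic energy, above the reactant at its lowest located minimum.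

What energy lies between the two sides of the step? Taking the levels in the same sequence, the step has a reaction energy of -46.8 kcal/mol at B3LYP-D3(BJ)/def2-SVP in the gas phase, in electronic energy, between the separate, relaxed molecules of the two sides. The first single point returns a reaction energy of -52.6 kcal/mol at B3LYP/def2-SVP//B3LYP-D3(BJ)/def2-SVP in the gas phase, in electronic energy, between the separate, relaxed molecules of the two sides. The next one yields a reaction energy of -43.2 kcal/mol at ωB97X-D/def2-SVP//B3LYP-D3(BJ)/def2-SVP in the gas phase, in electronic energy, between the separate, relaxed molecules of the two sides. Its partner on the second basis set brings a reaction energy of -47.8 kcal/mol at ωB97X-D/def2-TZVP//B3LYP-D3(BJ)/def2-SVP in the gas phase, in electronic energy, between the separate, relaxed molecules of the two sides. The remaining single point closes the list with a reaction energy of -41.7 kcal/mol at ωB97M-V/def2-TZVP//B3LYP-D3(BJ)/def2-SVP in the gas phase, in electronic energy, between the separate, relaxed molecules of the two sides.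

How far does the barrier at each single point stand from the one at the geometry's own level? For the first single point, in electronic energy in the gas phase, the change from B3LYP-D3(BJ)/def2-SVP to B3LYP/def2-SVP//B3LYP-D3(BJ)/def2-SVP moves the barrier, counted from the reactant at its lowest located minimum, by 0.7 kcal/mol, which counts as about the same. For the second, in electronic energy in the gas phase, the change from B3LYP-D3(BJ)/def2-SVP to ωB97X-D/def2-SVP//B3LYP-D3(BJ)/def2-SVP raises the barrier, counted from the reactant at its lowest located minimum, by 3.7 kcal/mol. For the third, in electronic energy in the gas phase, the change from B3LYP-D3(BJ)/def2-SVP to ωB97X-D/def2-TZVP//B3LYP-D3(BJ)/def2-SVP raises the barrier, counted from the reactant at its lowest located minimum, by 2.7 kcal/mol. For the fourth, in electronic energy in the gas phase, the change from B3LYP-D3(BJ)/def2-SVP to ωB97M-V/def2-TZVP//B3LYP-D3(BJ)/def2-SVP raises the barrier, counted from the reactant at its lowest located minimum, by 4.1 kcal/mol.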